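The step as drawn is `c1(ccccc1)CSC(/[CH:4]=[CH:8]/c1ccccc1)=O.[CH:9]1[CH:6]=[CH:3]C[CH:5]=1.c1(=O)c(c(Nc2ccccc2)c1=O)Nc1ccccc1>>O=C([C@@H:4]1[C@H:3]2C[C@H:5]([CH:9]=[CH:6]2)[C@H:8]1c1ccccc1)SCc1ccccc1.c1(c(c(=O)c1Nc1ccccc1)=O)Nc1ccccc1`. As drawn, the step is a Diels-Alder reaction of an unsaturated carbonyl compound with a squaramide beside it. In the substrate, C4 carries the carbonyl of the benzyl thioester, C8 carries a phenyl group, and a double bond joins C4 to C8. In the cyclopentadiene, one double bond joins C5 to C9 and another joins C6 to C3, while the ring methylene carbon sits between C5 and C3. The diphenylsquaramide appears unchanged on both sides. In the product, C8-C5 and C4-C3 are new bonds. C4-C8, C5-C9 and C6-C3 each drop to a single bond, and C9-C6 becomes double.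

The forecaster was given the drawings, the changing bonds, the method and what was asked, and no number. The forecaster reasoned that sulfur should donate less into the carbonyl than an ester oxygen would. It expected the two amide hydrogens of the diphenylsquaramide to bind the carbonyl oxygen and strengthen the pull on the alkene. The forecaster thought this pull would be strongest at C8. It pictured charge flowing from the cyclopentadiene into the bound carbonyl. The forecaster expected C8-C5 to be the shorter of the new bonds at the transition state. It reasoned that the phenyl group on C8 should keep the gap between them moderate. The forecaster argued that this phenyl group would also cost reactivity because its conjugation with the alkene should be lost at the transition state. It reasoned that binding by the diphenylsquaramide should take some height off the barrier. The forecaster assumed that the polarized transition state would find no extra stabilisation in the gas phase.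

The neural network potential OrbMol v2 produced the energies and coordinates. The potential imitates ωB97M-V with def2-TZVPD. Energies and geometries both carry a correction from a small network trained on similar steps at the potential's target DFT level. For the energies, gas-phase electronic energy is meant, measured from the minimum at the start of the path; at the reactant end the molecules form one complex. The calculation yields a 15.9 kcal/mol barrier. The blind forecast of 16.0 kcal/mol for the barrier came out 0.1 kcal/mol too high. The two sides of the step stand apart by an energy change of -21.2 kcal/mol between the path's two minima, with the products together as one complex. Just one starting conformer and arrangement of the partners was followed.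

Now the new carbon-carbon bonds. The optimised transition state has C8-C5 measuring 2.09 Å. The guess of 2.10 Å for C8-C5 turned out 0.01 Å too long. In the product, the structure has C8-C5 at 1.57 Å at the product end of the path and a C4-C3 distance of 1.58 Å at the path's end.

GFN2-xTB provided the bond orders, of Wiberg's kind. The saddle point shows C8-C5 with a bond order of 0.38 at the saddle and C4-C3 with a bond order of 0.24. In the alkene of the substrate it has C4-C8 with a bond order of 1.38. The cyclopentadiene part of the same structure has C5-C9 with a bond order of 1.42, C9-C6 with a bond order of 1.39 and C6-C3 with a bond order of 1.50.

Back to the distances of the new bonds. C4-C3 at the saddle, 2.35 Å, is longer than C8-C5, 2.09 Å. The blind forecast of 2.45 Å for C4-C3 at the transition state ended up 0.10 Å too long. Not drawn is a hydrogen bond at all three points, from a hydrogen on nitrogen of the diphenylsquaramide to a carbonyl oxygen (two bonds from C4). A hydrogen bond that is not drawn joins another hydrogen on nitrogen of the diphenylsquaramide to a carbonyl oxygen (two bonds from C4) at all three points. The carbonyl group on the alkene lies under the diene (endo), and the other approach is not told here.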